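Notes for later: in `C/[N:2]=[C:4](\C)[O:5][c:3]1ccc(-c2ncco2)cc1>>C[N:2]([C:4](C)=[O:5])[c:3]1ccc(-c2ncco2)cc1`, C3-N2 has to form and C3-O5 has to break. The step drawn here, read from left to right, is a Chapman rearrangement.

The reactant is a neutral molecule built around one benzene ring, and that ring carries two substituents para to each other. One of them is attached through O5 at the ring carbon C3. The other is an oxazole, a five-membered ring with one oxygen and one nitrogen, joined to the benzene ring through the carbon that lies between those two heteroatoms. O5 has two single bonds, one to C3 and one to C4. C4 carries a methyl group and a double bond to N2. N2 carries a methyl group and a lone pair besides that double bond. In the reactant, C3 and N2 share no bond: the chain from one to the other runs C3, O5, C4, N2, which puts them three bonds apart.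

Now the changes, as drawn. C3-N2 forms. C3-O5 breaks. O5-C4 rises to a double bond. C4-N2 drops to a single bond.

The product is an isomer of the reactant, a tertiary amide. What is new in it is the bond from the benzene ring to N2 and the carbonyl group at C4. N2 now bears three single bonds, to its methyl group, C3 and C4, while O5 bears a double bond to C4 and nothing else. The oxazole and both methyl groups keep their connections on both sides of the arrow.

Both barriers count from the reactant at its lowest located minimum, at B3LYP-D3(BJ)/def2-SVP in the gas phase, with geometries and harmonic frequencies of that level; in this class one molecule passes through the saddle point. Vibrations keep half a quantum each even at absolute zero: the zero-point energy; its change on the way to the saddle point goes into the barrier. A correction of -1.5 kcal/mol leads from 38.7 kcal/mol in electronic energy to 37.2 kcal/mol with zero-point energy. In the 127 reactions counted for this class the median correction is -1.7 kcal/mol, four in five from -1.9 kcal/mol to -1.4 kcal/mol. A margin of 0.3 kcal/mol around the electronic barrier less 1.7 kcal/mol took in at least four in five of these reactions: keep it for a further reaction. For this reaction the median correction gives 37.0 kcal/mol, the computed barrier 37.2 kcal/mol: a gap of 0.2 kcal/mol, inside the margin.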